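Look at the bonds first: in `C[C:3]#[N+:7][CH2-:5].C[C:6]#[C:1]c1ccccc1>>C[C:3]1=[N:7][CH2:5][C:1](c2ccccc2)=[C:6]1C` you have to make two, C3-C6 and C5-C1, and you will find no bond drawn as broken. As drawn, from left to right, this step is a 1,3-dipolar cycloaddition of a nitrile ylide to an alkyne.

Read the left side with me. C3 carries a methyl group and a triple bond to N7, which bears the formal positive charge, and C5 is a methylene end with the formal negative charge. In the alkyne, C6 carries a methyl group and C1 the phenyl ring. C6-C1 and C3-N7 are each drawn triple on the left and double on the right, and the product holds a ring of five atoms.

The saddle point and the minima on both sides were optimised at B3LYP-D3(BJ)/def2-SVP, and every other level you meet here is a single point on those structures. So what is open? How high is the barrier at each level? What reaction energy does each level give? And how far apart are the levels for this saddle point?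

Unless something else is named, barriers are counted from the separated molecules and given in electronic energy, in the gas phase, at B3LYP-D3(BJ)/def2-SVP. Start with the level of the optimisation: this step has a barrier of 6.8 kcal/mol in electronic energy above the separated molecules at B3LYP-D3(BJ)/def2-SVP in the gas phase. What about a single point with B3LYP/6-31G(d)? That calculation yields a barrier of 12.8 kcal/mol in electronic energy above the separated molecules at B3LYP/6-31G(d)//B3LYP-D3(BJ)/def2-SVP in the gas phase. And with M06-2X/6-31G(d)? Here you get a barrier of 7.7 kcal/mol in electronic energy above the separated molecules at M06-2X/6-31G(d)//B3LYP-D3(BJ)/def2-SVP in the gas phase.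

Now turn to the far end of the path, the product `CC1=NCC(c2ccccc2)=C1C`. In the same order of levels, the step comes with a -90.8 kcal/mol reaction energy in electronic energy between the separate, relaxed molecules of the two sides at B3LYP-D3(BJ)/def2-SVP in the gas phase. The next single point yields a -85.9 kcal/mol reaction energy in electronic energy between the separate, relaxed molecules of the two sides at B3LYP/6-31G(d)//B3LYP-D3(BJ)/def2-SVP in the gas phase. The remaining one yields a -97.9 kcal/mol reaction energy in electronic energy between the separate, relaxed molecules of the two sides at M06-2X/6-31G(d)//B3LYP-D3(BJ)/def2-SVP in the gas phase.

Back to the barrier, then: what separates each single point from the level of the optimisation? Take them in the same order. Going from B3LYP-D3(BJ)/def2-SVP to B3LYP/6-31G(d)//B3LYP-D3(BJ)/def2-SVP, in electronic energy in the gas phase, raises the barrier, counted from the separated molecules, by 6.0 kcal/mol. For the remaining level, going from B3LYP-D3(BJ)/def2-SVP to M06-2X/6-31G(d)//B3LYP-D3(BJ)/def2-SVP, in electronic energy in the gas phase, moves the barrier, counted from the separated molecules, by 0.9 kcal/mol: the two values count as about the same.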